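`N#Cc1ccc([C@@H:1]2[CH:8]=[CH:4][CH2:2][C:6](=O)[O:7]2)cc1>>N#Cc1ccc(/[CH:1]=[CH:8]/[CH:4]=[CH2:2])cc1.O=[C:6]=[O:7]`

`CC(=O)[C@H:1]1[CH:8]=[CH:4][CH2:2][C:6](=O)[O:7]1>>CC(=O)/[CH:1]=[CH:8]/[CH:4]=[CH2:2].O=[C:6]=[O:7]`

The two reactions shown share their class: either one, taken from left to right as drawn, is a retro-hetero-Diels-Alder loss of carbon dioxide from a 3,6-dihydro-2-pyranone to a diene.

The single change between the two structures is the group on C1: a 4-cyanophenyl group in the 4-cyanophenyl member, an acetyl group in the acetyl member. On the left-hand side of each reaction stands one molecule, built on a six-membered ring that runs C1, C8, C4, C2, C6, O7 and back to C1. C6 carries a carbonyl oxygen, C2 is a methylene, and C4 and C8 share the ring double bond. On the right-hand side stand two molecules: an open-chain diene with C1, C8, C4 and C2 in a row, and carbon dioxide, made up of C6, O7 and the carbonyl oxygen.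

The bond changes are the same in both members. C2-C6 breaks and C1-O7 breaks, and the ring is gone. C8-C1 rises to a double bond, and so does C2-C4. C4-C8 drops to a single bond. O7-C6 rises to a double bond.

The changed group sits directly on C1, an atom whose bonds change, on both sides. On the left C1 holds it next to O7 and C8; on the right C1 holds it at one end of the diene, with C2 as the methylene end. In the 4-cyanophenyl member a carbon of the benzene ring is bonded to C1, and the cyano group stands at the opposite corner of that ring, away from C1. In the acetyl member the carbonyl carbon of the group is bonded to C1, with its oxygen and its methyl one atom out.

Both reaction energies are defined alike: the difference between the separate, relaxed molecules of the two sides, with the left-hand side subtracted; the four reaction energies are computed at B3LYP-D3(BJ)/def2-SVP for the gas phase; reactants and products keep the structures optimised at B3LYP-D3(BJ)/def2-SVP, where their harmonic frequencies are computed as well; two reaction energies within 1.0 kcal/mol of each other are too close to call; otherwise the more negative one is named as the lower; zero-point correction means adding, for each molecule, the energy that its harmonic vibrations keep at absolute zero.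

The 4-cyanophenyl member has a reaction energy of -4.7 kcal/mol in electronic energy, the acetyl member one of -2.4 kcal/mol: the 4-cyanophenyl member is lower in reaction energy by 2.3 kcal/mol.

The 4-cyanophenyl member's reaction energy in the zero-point-corrected energy amounts to -7.9 kcal/mol, the acetyl member's to -5.7 kcal/mol: a difference of 2.2 kcal/mol, and the 4-cyanophenyl member lies lower.

The difference, the acetyl member's reaction energy less the 4-cyanophenyl member's, is itself a reaction energy: that of a formal exchange, the acetyl member's reaction run forwards and the 4-cyanophenyl member's run backwards.

As the kind of energy changes, the 4-cyanophenyl member's reaction energy shifts by -3.2 kcal/mol, the acetyl member's by -3.3 kcal/mol; the difference reads +2.3 kcal/mol in electronic energy and +2.2 kcal/mol in the zero-point-corrected energy and so changes by 0.1 kcal/mol.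

From 247 reactions of this class 300 pairs were formed and counted: the median shift of a reaction energy is 3.7 kcal/mol in size, the median change of a difference 0.1 kcal/mol; eight in ten differences change by 0.3 kcal/mol or less; of 215 pairs with a lower member in electronic energy, that member is still the lower in the zero-point-corrected energy in 206, the other one in none, and the call is too close in 9; this pair was itself counted.

For a pair of the class that was not counted, take the difference as it stands in electronic energy and use that value in the zero-point-corrected energy: eight pairs out of ten stay within 0.3 kcal/mol; the lower member stays the lower in 206 of 215 pairs that can be ranked; single reaction energies are shifted at least twice as much, 3.7 kcal/mol against 0.1 kcal/mol in the median; agreement between the two settings is counted; the accuracy of the harmonic treatment is a separate matter.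

This pair: a change of 0.1 kcal/mol in the difference, within the 0.3 kcal/mol that covers eight pairs in ten; in electronic energy as in the zero-point-corrected energy, the lower reaction energy belongs to the 4-cyanophenyl member.

How often such an estimate holds was counted on some computed cases of the class; for further cases it may hold less often.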